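I start with what the forecaster could see. It had the two structures, the list of changing bonds, the level and the medium. It had no number from the calculation.

The reactant is `[H]/[N:8]=[CH:5]\C[N:7](N)[NH:6][OH:9]`. The product is `N[N:7]1C[C@@H:5]([NH2:8])[N@H+:6]1[O-:9]`. I read the changes off the drawings. N6-C5 forms, and that closes a ring of four atoms. O9-H9 breaks. N8-H9 forms. In the product N6 carries a formal positive charge and O9 a formal negative one. The reacting atoms O9, N6, C5, N8 and H9 make a loop of five.

Now the forecaster's reasoning. The forecaster pictured ring closure and proton transfer joined in a single transition state. It reasoned that N8 would turn basic as the lone pair of N6 pushes into the imine, and that N8 would then pull the proton off O9. The forecaster thought the loop of five tight but feasible.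

On cost, the forecaster argued that a small ring with separated charges and no solvent around it should be expensive. It reasoned that the imine carbon should be a weak electrophile, and that the neighbours of N6 should dull its attack. The forecaster concluded that the barrier should be large. It expected a late transition state, one that would look like the closed product.

For the proton, the forecaster inferred that H9 should lie close to midway. It expected H9 to sit a shade nearer to O9 than to N8.

I commit to that and turn to the calculation. Geometry comes before energy. At the saddle point the calculation gives N6-C5 at 1.93 Å and N8-H9 at 1.27 Å and O9-H9 at 1.26 Å at the transition state. For reference, the proton starts with O9-H9 measuring 0.97 Å at the reactant end of the path and ends with N8-H9 measuring 1.02 Å at the product end of the path. The ring bond ends as N6-C5 measuring 1.57 Å.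

How far has each bond gone? A word on the measures: the bond orders are of Wiberg's kind, in the IAO basis and the charges are IAO charges, at B3LYP-D3(BJ)/def2-SVP. By the calculation, N6-C5 has made 55% of its change in bond order at the transition state, and N8-H9 has made 50% of its change in bond order. Likewise O9-H9 has made 51% of its change in bond order. On the whole set, the three forming and breaking bonds have made 52% of their change in bond order on average. The calculation also gives a synchronicity of 0.97 at the transition state. As for the course of the path, the path runs in one stage.

Now I need energies. The convention: what follows is electronic energy at M06-2X/def2-TZVP on geometries from B3LYP-D3(BJ)/def2-SVP in the gas phase wherever nothing else is named, with each barrier counted from the minimum at the reactant end of the path. The calculation gives a barrier of 29.8 kcal/mol in electronic energy above the minimum at the reactant end of the path at M06-2X/def2-TZVP//B3LYP-D3(BJ)/def2-SVP in the gas phase. Across the step it gives a reaction energy of 8.9 kcal/mol in electronic energy between the minima at the two ends of the path at M06-2X/def2-TZVP//B3LYP-D3(BJ)/def2-SVP in the gas phase.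

Item by item, then. On the barrier: the blind forecast of 42.0 kcal/mol for the barrier in electronic energy above the minimum at the reactant end of the path at M06-2X/def2-TZVP//B3LYP-D3(BJ)/def2-SVP in the gas phase came out 12.2 kcal/mol too high. On the position of the transition state: the blind forecast that the transition state would be late does not hold: the transition state is central. On the forming bond to hydrogen: the blind forecast of 1.25 Å for N8-H9 at the transition state came out 0.02 Å too short, which counts as a hit. On the breaking bond to hydrogen: the forecast of 1.20 Å for O9-H9 came out 0.06 Å too short, which counts as a hit.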